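Take the drawing and look at what sits on the reacting atoms: `N[C:5](=O)/[C:3]([OH:7])=[CH:8]/N>>[H]/[O+:7]=[C-:3]/[CH:8](N)[C:5](N)=O`. Sorted by what happens to the bonds, this step stands with steps that start from one molecule, from a public data set, recomputed at one level, in which likewise a carbon-carbon bond forms, a carbon-carbon bond breaks, a carbon-oxygen single bond becomes a double bond and a carbon-carbon double bond becomes a single bond. Membership goes by the changing bonds and by which of them share an atom, not by what else the molecule bears; the largest member has 10 non-hydrogen atoms.

The reactant is an open chain of three carbons, C8, C3 and C5, with the double bond between C3 and C8. C3 bears a hydroxyl group through O7 and is also joined to C5. C8 bears an amino group and one hydrogen. C5 is the carbonyl carbon of a primary amide, holding its own amino group and a carbonyl oxygen that carries no label. Four labelled atoms take part, and four bonds between them change. In the same step C5-C3 breaks and C5-C8 forms. C3-C8 drops to a single bond, and C3-O7 rises to a double bond. At the saddle point C3, C5 and C8 form a three-membered ring, and O7 lies outside that ring. In the product C8 bears four groups: its amino group, its hydrogen, C3 and the amide carbon C5. C3 is left with two neighbours, O7 and C8, bears no hydrogen and carries a formal negative charge. O7, with its hydrogen, carries a formal positive charge.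

The two barriers told here count from the minimum at the reactant end of the path; in this class one molecule passes through the saddle point; all at B3LYP-D3(BJ)/def2-SVP, geometries and harmonic frequencies too, as an ideal gas at 298.15 K and 1 atm. Three terms lead from the electronic barrier to the free energy of activation: zero-point energy, thermal enthalpy, and minus the temperature times the entropy, each as a change. In free energy the barrier of this step reads 65.5 kcal/mol, in electronic energy 65.9 kcal/mol: they differ by the correction, -0.4 kcal/mol. 65 steps counted for the class: a median correction of -1.3 kcal/mol, four in five between -2.2 kcal/mol and -0.6 kcal/mol; this step's correction lies over that range. To estimate a further step of this class, take 1.3 kcal/mol off its electronic barrier and expect to be within 0.9 kcal/mol, as for at least four in five counted steps. 65.9 kcal/mol less 1.3 kcal/mol leaves 64.6 kcal/mol; computed: 65.5 kcal/mol; the gap, 0.9 kcal/mol, lies inside the margin; the margin is the longer of that range's two sides from the median, so a step beyond the end nearer the median can still lie inside it.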